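A methoxy group and a hydroxy group stand beside the bond that joins the rings in both cases discussed here, and the first is `[O:10](C)[c:6]1[c:5](-[c:9]2[cH:2]c3cc(C(O)=O)c(oc3c[c:1]2[OH:7])=O)[cH:8]ccc1`, compound P, where a benzene ring meets the benzene ring of a coumarin that carries a carboxylic acid on its lactone ring. Around C5-C9 of compound P, C1 bears a hydroxy group, C2 bears a hydrogen, C6 bears a methoxy group and C8 bears a hydrogen. The second case is `c1(c[cH:14][c:11](-[n:17]2nc([cH:21][c:19]2-[c:18]2[c:15](cc3c(cco3)[c:20]2[O:16]C)[OH:13])C(F)(F)F)cc1)S(=O)(N)=O`, compound Q, where the benzene ring of a benzofuran meets a five-membered pyrazole ring with adjacent nitrogens and a trifluoromethyl group on a far carbon. Around C18-C19 of compound Q, C20 bears a methoxy group, C15 bears a hydroxy group, N17 bears an aryl ring and C21 bears a hydrogen. Each axis links carbon to carbon, and each pair of rings has to bring its flanking groups past one another. In each the step is the passage of two joined aromatic rings through a common plane. The difference lies in the arrangement: compound P divides its oxygen groups between the rings and leaves a hydrogen on each ring, whereas compound Q carries both on the benzene ring and presents a five-membered ring bearing an aryl group and a hydrogen. The source of both geometries and energies is a neural network potential named OrbMol v2. At the top of the barrier C6 of compound P faces C2 and C8 faces C1. At the top of the barrier the twist about C5-C9 of compound P comes to 0°; it is about 60° in the starting form and about 55° in the final form. At the top of the barrier the torsion C6-C5-C9-C1 of compound P comes to 180°, and at the top of the barrier the angle C6-C5-C9 of compound P comes to 124°; it is 121° in the starting form and 121° in the final form. On the edge where C6 of compound P faces C2, the closest contact at the top of the barrier is O10···H2 at 1.93 Å, and where C8 of compound P passes C1, the nearest approach is H8···O7 at 1.96 Å. C5-C9 of compound P moves from 1.49 Å through 1.51 Å at the top of the barrier to 1.49 Å. Gas-phase electronic energy is meant, counted from the first minimum. The passage costs an 8.7 kcal/mol barrier for compound P. One starting conformer of each molecule was followed. The end of compound P lies at 0.1 kcal/mol against the start, which counts as level. The potential imitates ωB97M-V/def2-TZVPD. At the top of the barrier C20 of compound Q faces C21 and C15 faces N17. The twist about C18-C19 of compound Q is about 60° in the starting form, 3° at the top of the barrier and about 70° in the final form. The torsion angle C20-C18-C19-N17 of compound Q measures 176° at the top of the barrier, and the angle C20-C18-C19 of compound Q moves from 120° through 119° at the top of the barrier to 121°. On the edge where C20 of compound Q faces C21, the closest contact at the top of the barrier is O16···H21 at 2.08 Å, and where C15 of compound Q passes N17, O13···C11 closes to 2.53 Å at the top of the barrier. C18-C19 of compound Q reads 1.50 Å at the top of the barrier, against 1.47 Å in the starting form and 1.47 Å in the final form. In this molecule the flanking methoxy group and the aryl ring each carry a single bond of their own that can turn. A turn about O16-C20 of compound Q comes with the motion, and a turn about N17-C11 of compound Q comes with the motion. The passage here demands a climb of 16.3 kcal/mol to the saddle point for compound Q. Each molecule has one located transition state here, and more may exist. The end minus the start of compound Q is 0.6 kcal/mol, too little to call one the lower. Compound P passes over a barrier 7.6 kcal/mol lower than that of compound Q. On the hydroxy edge, compound P sets a hydrogen against the hydroxy group, and compound Q sets the hydroxy group against the aryl ring. These are different molecules, so a gap in barrier need not come from the axis alone.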